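Start with the groups on the reacting atoms. Partner A is `O=C(/[CH:3]=[S+:6]/[O-:8])C(F)(F)F`, which bears C3, S6 and O8, and partner B is `[CH:7]#[C:4]CC(F)(F)F`, which bears C4 and C7. C3 carries one hydrogen and a carbonyl group whose far side is a trifluoromethyl group. S6 stands between C3 and O8, with a formal plus charge on S6 and a formal minus charge on O8. On partner B, C4 carries a methylene group that bears a trifluoromethyl group, and C7 is the terminal alkyne carbon with its hydrogen.

What do the two partners make? The reaction as drawn is `O=C(C(F)(F)F)/[CH:3]=[S+:6]/[O-:8].FC(F)(F)C[C:4]#[CH:7]>>O=C(C(F)(F)F)[C@H:3]1[S:6][O:8][CH:7]=[C:4]1CC(F)(F)F`. The step drawn here, read from left to right, is a 1,3-dipolar cycloaddition of a sulfine (a thiocarbonyl oxide) to an alkyne. This sulfine has two forms, and this step starts from the one with the larger group on carbon across from the oxygen; its barrier and reaction energy count from that form alone.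

In the drawn product two bonds form, C3-C4 and O8-C7, and C3, S6, O8, C7 and C4 close into a five-membered ring. C3-S6 drops to a single bond, and C4-C7 drops to a double bond.

At the transition state the reacting atoms form a ring of five atoms, and the carbonyl group on C3 is s-trans, its oxygen on the side of its bond to C3 away from the double bond C3-S6. How long are the two new contacts there? The optimised structure has 2.29 Å for C3-C4 and 2.05 Å for O8-C7 at the transition state. The product end of the path has a C3-C4 distance of 1.52 Å at the product end of the path and an O8-C7 distance of 1.35 Å.

Charges are IAO charges and bond orders are Wiberg bond orders in the IAO basis, at B3LYP-D3(BJ)/def2-SVP. Which of the two new bonds has come further? The bond order of C3-C4 at the transition state, 0.30, and that of O8-C7, 0.35, are about the same. On the scale from reactant to product, C3-C4 has covered 30% of the way to its product bond order at the transition state, and O8-C7 has covered 31% of the way to its product bond order. O8-C7 and C3-C4 are about equally far along at the transition state, and the calculation adds a synchronicity of 0.99 at the transition state.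

What has become of the bonds that the partners brought along? The saddle point has C3-S6 with a bond order of 1.29 at the transition state, C4-C7 with a bond order of 2.45 and S6-O8 with a bond order of 1.18.

Where does that put the saddle point on the path? The transition state is early, and the path has a single stage.

Which partner gives electrons as the contacts form? Partner B has given up 0.09 e of charge at the transition state, and partner A has taken up 0.09 e of charge at the transition state.

How high is the climb? The level is ωB97M-V/def2-TZVP//B3LYP-D3(BJ)/def2-SVP in the gas phase, the energies are given in electronic energy and a barrier is counted from the separated molecules, unless something else is named. For this step the calculation has a 22.7 kcal/mol barrier in electronic energy above the separated molecules at ωB97M-V/def2-TZVP//B3LYP-D3(BJ)/def2-SVP in the gas phase.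

What does it cost to bend each partner into shape? The electronic distortion energy of partner A at B3LYP-D3(BJ)/def2-SVP in the gas phase, 13.1 kcal/mol, is larger than that of partner B, 10.0 kcal/mol. For the bent partners at the transition state, the 13.1 kcal/mol of electronic energy to distort partner A, the 10.0 kcal/mol of electronic energy to distort partner B and the electronic interaction energy of -12.4 kcal/mol between them add up to the barrier of 10.7 kcal/mol in electronic energy above the separated molecules at B3LYP-D3(BJ)/def2-SVP in the gas phase.

Where does the step end? The computed path closes with a reaction energy of -54.0 kcal/mol in electronic energy between the separate, relaxed molecules of the two sides at ωB97M-V/def2-TZVP//B3LYP-D3(BJ)/def2-SVP in the gas phase.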